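What exactly changes, atom by atom, when the ring of this substituted cyclobutenone opens?

Start from the drawing, `C[Si](C)(C)C[C@@H:7]1[CH:1]=[CH:5][C:9]1=O>>C[Si](C)(C)C/[CH:7]=[CH:1]\[CH:5]=[C:9]=O`, and look at what sits on the reacting atoms: C7 bears one hydrogen and a trimethylsilylmethyl group, C9 bears the carbonyl oxygen, and C1 and C5 each bear one hydrogen. The step drawn here, read from left to right, is an electrocyclic ring opening of a cyclobutenone to a vinylketene.

The molecule on the left is a four-membered ring ketone with one carbon-carbon double bond inside the ring. In that ring, C9 is bonded to C5 and C7, and C1 is bonded to C7 and doubly bonded to C5. The molecule on the right is an open chain, a ketene with an alkenyl group on C5. C9-C7 breaks, and the ring is gone. C5-C1 drops to a single bond. C1-C7 rises to a double bond, and C9-C5 rises to a double bond as well, which leaves C9 doubly bonded on both sides, to C5 and to its oxygen. C7 is drawn as a stereocentre on the left. On the right it is an alkene carbon, and its double bond is drawn cis, with the methylene of the silyl group and C5 on the same side.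

Electronic energies in the gas phase are used throughout; the geometries come from B3LYP-D3(BJ)/def2-SVP and stay the same at both levels; a reaction energy is the difference between the reactant and the product, each at its lowest located minimum. At M06-2X/def2-TZVP this step's reaction energy is -6.9 kcal/mol; at ωB97M-V/def2-TZVP it is -4.2 kcal/mol; that is a shift of +2.7 kcal/mol. In this class, with 919 steps counted, shifts run from +2.0 kcal/mol to +3.1 kcal/mol in eight cases of ten, with a median of +2.5 kcal/mol; this step is among those counted and lies inside that span. Given a further step of the class, add 2.5 kcal/mol to the value at M06-2X/def2-TZVP, and the result estimates that step's reaction energy at ωB97M-V/def2-TZVP, allowing 0.6 kcal/mol (how far that span reaches from its median); the margin is on the shift between the two levels alone, not on how accurate either level is. On this step: -6.9 kcal/mol plus 2.5 kcal/mol gives -4.4 kcal/mol; at ωB97M-V/def2-TZVP the calculation gives -4.2 kcal/mol, 0.2 kcal/mol away, inside the margin.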